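The forecaster saw the drawn structures, the list of bonds that change, the method and the medium. It saw no length, no bond order and no energy from the calculation.

What do the structures show? The reaction is `[CH:6]#[N+:2][O-:3].C[C:5]1=[CH:8]CCC1=O>>C[C@@:5]12C(=O)CC[C@@H:8]1[CH:6]=[N:2][O:3]2`, and partner A is `[CH:6]#[N+:2][O-:3]`, which bears N2, O3 and C6, and partner B is `C[C:5]1=[CH:8]CCC1=O`, which bears C5 and C8. Partner A is a chain of three heavy atoms with a formal positive charge on N2 and a formal negative charge on O3. Partner B is a five-membered ring ketone whose ring double bond joins C5, which bears the methyl group and sits next to the carbonyl carbon, to C8, which bears a hydrogen. C6-C8 forms and O3-C5 forms, so a new five-membered ring is fused onto the old one.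

Which end would close more tightly? The forecaster reasoned that C8 is the electron-poorer end of the conjugated double bond and the more open one. It mistakenly thought that C6 is the more nucleophilic end of the three-atom chain (in a nitrile oxide that end is the oxygen, here O3), and it expected C6 to come closest to C8. The forecaster argued that C5 becomes a quaternary centre, so the bond from O3 should still be long at the saddle point.

How high would the barrier be? The forecaster thought that additions of this kind are intrinsically fast. It expected the methyl group and the ring fusion to add to the cost. Starting from the preformed complex should remove part of the price of bringing two molecules together, but the forecaster assumed that the need to align both ends would remain.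

Where on the path would the saddle point lie? The forecaster judged the carbon end to be roughly midway in its bond making and the oxygen end to be less so, and it concluded that the transition state would be central.

Now the geometry. The reacting atoms form a ring of five atoms at the saddle point, and the optimised structure has a C6-C8 distance of 2.14 Å at the transition state. The forecast of 2.15 Å for C6-C8 is 0.01 Å longer than the calculated value and counts as a hit.

The other new contact comes next: the same structure shows an O3-C5 distance of 2.48 Å. On this distance, the forecast of 2.45 Å for O3-C5 is 0.03 Å shorter than the calculated value and counts as a hit.

For the energy a convention is needed: energies are given in free energy (low modes after Grimme, 1 M) at ωB97M-V/def2-TZVP//B3LYP-D3(BJ)/def2-SVP in the gas phase, unless something else is named, and a barrier is counted from the complex of the two partners. The calculation finds a barrier of 20.8 kcal/mol in free energy (low modes after Grimme, 1 M) above the complex of the two partners at ωB97M-V/def2-TZVP//B3LYP-D3(BJ)/def2-SVP in the gas phase. As for the height, the blind forecast of 24.0 kcal/mol for the barrier in free energy (low modes after Grimme, 1 M) above the complex of the two partners at ωB97M-V/def2-TZVP//B3LYP-D3(BJ)/def2-SVP in the gas phase lies 3.2 kcal/mol over the calculated value.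

How far have the bonds come at that point? Here the bond orders are of Wiberg's kind, in the IAO basis and the charges are IAO charges, at B3LYP-D3(BJ)/def2-SVP. In these terms C6-C8 stands at 33% of its change in bond order at the transition state, and O3-C5 stands at 18% of its change in bond order. Over both, the two forming bonds have made 26% of their change in bond order on average. The blind forecast that the transition state would be central does not hold: the saddle point is early.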